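The forecaster thought of the nitrogen on seeing `COc1cccc[n:3]1.CC[C@@H:7](C)[Cl:4]>>CC[C@H:7](C)[n+:3]1ccccc1OC.[Cl-:4]`. As drawn, from left to right, this step is a Menshutkin-type alkylation of an azine at nitrogen by an alkyl halide. I read the drawing now and commit to it. Partner A is `COc1cccc[n:3]1`, which bears N3, and partner B is `CC[C@@H:7](C)[Cl:4]`, which bears Cl4 and C7. The ring has six atoms. N3 sits in that ring, and the ring carbon next to N3 bears the methoxy group. C7 bears Cl4, a methyl group, an ethyl group and a hydrogen. N3-C7 forms and C7-Cl4 breaks in the same step. The product side has a positive charge on N3 and a free chloride anion.

Now the reasoning from structure alone. The forecaster reasoned that N3 would attack C7 from the side opposite Cl4. It argued that the methoxy group would lift the nucleophilicity of N3 only slightly, which is probably mistaken: a methoxy group next to the ring nitrogen tends instead to lower it by induction. The forecaster thought that the same group would stand in the way of the approach to C7. It judged that the ethyl and methyl groups on C7 would make attack from the back slower. The forecaster assumed that chloride would leave only moderately well. It reasoned that separating charge from neutral partners would cost energy at the transition state. The forecaster concluded that these features would fix the height of the barrier.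

The geometry came next. The forecaster reasoned that the continuum would help the ionic products only in part. It argued that the leaving bond would have to stretch well before the weak nucleophile could bind. It expected C7-Cl4 to be stretched and N3-C7 to be close to its final length. The forecaster concluded that the transition state would be late.

I turn to the calculation, one item at a time. I take the forming bond. The optimised path has N3-C7 measuring 1.51 Å at the product end of the path and N3-C7 measuring 2.38 Å at the transition state. The forecast of 2.10 Å for N3-C7 is 0.28 Å shorter than the calculated value.

Now the bond to chlorine. In the optimised structures I find C7-Cl4 measuring 1.87 Å at the reactant end of the path and C7-Cl4 measuring 2.52 Å at the transition state. The forecast of 2.35 Å for C7-Cl4 is 0.17 Å shorter than the calculated value. The three reacting atoms span an angle N3-C7-Cl4 of 154° at the transition state.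

How far have the bonds come? The bond orders are of Wiberg's kind, in the IAO basis and the charges are IAO charges, at B3LYP-D3(BJ)/ma-def2-SVP (with p functions on hydrogen). I read an N3-C7 bond order of 0.21 at the transition state and a C7-Cl4 bond order of 0.34. N3-C7 has made 23% of its change in bond order, and C7-Cl4 has made 63% of its change in bond order. The two forming and breaking bonds have made 43% of their change in bond order on average. The blind forecast that the transition state would be late does not hold: the saddle point is central. At the transition state, C7-Cl4 is further along than N3-C7. Along the path C7-Cl4 changes before N3-C7. Along the path the bonds change in one stage.

Charges come next, each atom beside itself. For the leaving atom I set a charge of -0.22 e on Cl4 at the reactant end of the path beside a charge of -0.74 e on Cl4 at the transition state. For the attacking atom I set a charge of -0.35 e on N3 at the reactant end of the path beside a charge of -0.27 e on N3 at the transition state.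

Now I need energies. Energies are given in electronic energy at ωB97M-V/def2-TZVP//B3LYP-D3(BJ)/ma-def2-SVP (with p functions on hydrogen) in a conductor-like polarizable continuum model of acetonitrile, unless something else is named, and a barrier is counted from the complex of the two partners; the geometries were optimised in that medium too. What does each partner pay to reach the saddle point? The electronic distortion energy of partner B at B3LYP-D3(BJ)/ma-def2-SVP (with p functions on hydrogen) in a conductor-like polarizable continuum model of acetonitrile, 21.3 kcal/mol, is larger than that of partner A, 1.2 kcal/mol. Against that stands an electronic interaction energy of -9.3 kcal/mol between the two distorted partners at the transition state at B3LYP-D3(BJ)/ma-def2-SVP (with p functions on hydrogen) in a conductor-like polarizable continuum model of acetonitrile. Between the two ends of the path, the calculation has a -9.7 kcal/mol reaction energy in electronic energy between the minima at the two ends of the path at ωB97M-V/def2-TZVP//B3LYP-D3(BJ)/ma-def2-SVP (with p functions on hydrogen) in a conductor-like polarizable continuum model of acetonitrile.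

One question remains: how high is the climb? The computed answer is a barrier of 25.0 kcal/mol in electronic energy above the complex of the two partners at ωB97M-V/def2-TZVP//B3LYP-D3(BJ)/ma-def2-SVP (with p functions on hydrogen) in a conductor-like polarizable continuum model of acetonitrile. The blind forecast of 27.0 kcal/mol for the barrier in electronic energy above the complex of the two partners at ωB97M-V/def2-TZVP//B3LYP-D3(BJ)/ma-def2-SVP (with p functions on hydrogen) in a conductor-like polarizable continuum model of acetonitrile lies 2.0 kcal/mol over the calculated value and counts as a hit.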